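Let us put the step on the board and read it: `CC/[C:3]([CH2:2]C)=[O+:6]/[O-:4]>>CC/[C:3](=[CH:2]\C)[O:6][OH:4]`. C3 carries two ethyl groups and a double bond to O6. O6 bears the formal positive charge and is bonded to O4, the end oxygen, which bears the formal negative charge. C2 is the methylene carbon of one ethyl group; it holds H2 and a methyl group. As drawn, from left to right, this step is a 1,4-shift of a hydrogen from the syn alkyl group of a carbonyl oxide to its end oxygen. Reading across the arrow, the H2-O4 bond forms and the H2-C2 bond breaks in the same step. C2-C3 rises to a double bond and C3-O6 drops to a single bond. The two oxygens stay bonded, the second ethyl group stays as drawn, and the product carries no formal charges.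

So what do we write down as the barrier of this one saddle point? How far does that number move from one kind of energy to the next? And how far does it move when the geometries stay and the level changes?

We fix our convention now: the level is ωB97M-V/def2-TZVP//B3LYP-D3(BJ)/def2-SVP in the gas phase and the energies are given in electronic energy, unless something else is named; a barrier is counted from the reactant at its lowest located minimum. The starting point is a barrier of 16.1 kcal/mol in electronic energy above the reactant at its lowest located minimum at ωB97M-V/def2-TZVP//B3LYP-D3(BJ)/def2-SVP in the gas phase.

Now we go through the kinds of energy in turn. With zero-point energy the step has a barrier of 13.5 kcal/mol in electronic energy with zero-point energy above the reactant at its lowest located minimum at ωB97M-V/def2-TZVP//B3LYP-D3(BJ)/def2-SVP in the gas phase. Enthalpy comes next, as a barrier of 13.3 kcal/mol in enthalpy above the reactant at its lowest located minimum at ωB97M-V/def2-TZVP//B3LYP-D3(BJ)/def2-SVP in the gas phase. For free energy we write a barrier of 13.6 kcal/mol in free energy (harmonic, 1 atm) above the reactant at its lowest located minimum at ωB97M-V/def2-TZVP//B3LYP-D3(BJ)/def2-SVP in the gas phase. Seen as a shift, going from electronic energy to free energy (harmonic, 1 atm) at B3LYP-D3(BJ)/def2-SVP in the gas phase lowers the barrier, counted from the reactant at its lowest located minimum, by 2.5 kcal/mol.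

The treatment of low modes after Grimme gives each vibration an entropy between that of a harmonic oscillator and that of a free rotor, closer to the rotor the softer the vibration, and it leaves zero-point energy and enthalpy harmonic. With that treatment the step has a barrier of 13.7 kcal/mol in free energy (low modes after Grimme, 1 atm) above the reactant at its lowest located minimum at ωB97M-V/def2-TZVP//B3LYP-D3(BJ)/def2-SVP in the gas phase.

The standard state is the next thing on our list. The harmonic treatment gives a barrier of 13.6 kcal/mol in free energy (harmonic, 1 M) above the reactant at its lowest located minimum at ωB97M-V/def2-TZVP//B3LYP-D3(BJ)/def2-SVP in the gas phase. The treatment of low modes gives a barrier of 13.7 kcal/mol in free energy (low modes after Grimme, 1 M) above the reactant at its lowest located minimum at ωB97M-V/def2-TZVP//B3LYP-D3(BJ)/def2-SVP in the gas phase.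

Now we keep the same geometries and turn to other levels, back in electronic energy. The barrier in electronic energy above the reactant at its lowest located minimum in the gas phase, always with the saddle point and the minima on both sides as optimised at B3LYP-D3(BJ)/def2-SVP, comes to 15.8 kcal/mol at B3LYP-D3(BJ)/def2-SVP, 17.2 kcal/mol at B3LYP-D3(BJ)/def2-TZVP, 18.2 kcal/mol at M06-2X/6-31G(d), 16.0 kcal/mol at ωB97X-D/def2-SVP and 16.1 kcal/mol at ωB97M-V/def2-TZVP. Level by level, set against B3LYP-D3(BJ)/def2-SVP, B3LYP-D3(BJ)/def2-TZVP//B3LYP-D3(BJ)/def2-SVP raises the barrier, counted from the reactant at its lowest located minimum, by 1.4 kcal/mol, both in electronic energy in the gas phase. Next on the board, set against B3LYP-D3(BJ)/def2-SVP, M06-2X/6-31G(d)//B3LYP-D3(BJ)/def2-SVP raises the barrier, counted from the reactant at its lowest located minimum, by 2.4 kcal/mol, both in electronic energy in the gas phase. Then, set against B3LYP-D3(BJ)/def2-SVP, ωB97X-D/def2-SVP//B3LYP-D3(BJ)/def2-SVP moves the barrier, counted from the reactant at its lowest located minimum, by 0.2 kcal/mol, which counts as about the same, both in electronic energy in the gas phase.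

Where does the step lead? Our step has a reaction energy in electronic energy between the minima at the two ends of the path at B3LYP-D3(BJ)/def2-SVP in the gas phase that comes to -16.2 kcal/mol. It also has a reaction energy in electronic energy between the minima at the two ends of the path at ωB97M-V/def2-TZVP//B3LYP-D3(BJ)/def2-SVP in the gas phase that comes to -18.2 kcal/mol.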